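`c1cc([C:1]#[N+:9][N-:10][C:7]2=[C:6]([CH3:5])CCC2)co1`

Student: How does the hydrogen travel from the methyl group to the nitrile carbon in this molecule, and how high is the barrier on the way?

Tutor: Let us begin with the bonds. The new bond is H5-C1 and the bond that breaks is H5-C5, both in the step as drawn: `c1cc([C:1]#[N+:9][N-:10][C:7]2=[C:6]([CH3:5])CCC2)co1>>c1cc(/[CH:1]=[N:9]/[N:10]=[C:7]2/CCC[C:6]2=[CH2:5])co1`. In plain form the reactant is `CC1=C([N-][N+]#Cc2ccoc2)CCC1` and the product is `C=C1CCC/C1=N/N=C/c1ccoc1`. As drawn, from left to right, this step is a [1,6] shift of hydrogen from a methyl group, cis to the dipole on the far carbon of the vinyl group, to the nitrile carbon of an N-vinyl nitrile imine, giving an azine. This shift is one of two rival steps of this nitrile imine, and this calculation does not show it to beat the other, ring closure to a 4H-pyrazole.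

Now read the drawing slowly, atom by atom. C1 carries the furan ring and is joined to N9 by a bond drawn triple. N9 bears the formal positive charge and N10 the formal negative charge. N10 is joined to C7, and C7 is joined to C6 by a bond drawn double. The other ring of the reactant is a cyclopentene, with five carbons. C6 holds C5, a methyl carbon, and H5 is one of its hydrogens.

Then read the product side. The former H5 sits on C1, and N9-C1 is drawn double. C7-N10 rises to a double bond, C6-C7 drops to a single bond, and C5-C6 rises to a double bond, which leaves C5 as a methylene end. N9 and N10 carry no formal charge there. The chain C5, C6, C7, N10, N9, C1 holds six atoms, and H5 moves from one end of it to the other. The furan ring and the three methylene groups of the cyclopentene appear unchanged on both sides.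

One word on the numbers to come: the setting, unless another is named: electronic energy, B3LYP-D3(BJ)/def2-SVP, the gas phase, with a barrier measured from the minimum at the reactant end of the path. Likewise, by bond order is meant the Wiberg bond order in the IAO basis.

Watch H5-C1 and H5-C5 along the path: 28% of the way along the stretch of the path in which the bonds change, the electronic energy at B3LYP-D3(BJ)/def2-SVP in the gas phase lies 16.0 kcal/mol above the minimum at the reactant end of the path; H5-C1 measures 1.75 Å (bond order 0.12), H5-C5 measures 1.13 Å (0.82).

Where does the transition state lie? The transition state comes at 51% of the stretch of the path in which the bonds change. Judged by how far the bond changes have come at the transition state, 49% on average (under 40% early, over 60% late), the transition state is central; the per cent of the stretch says where it lies on the way, which is another measure.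

What do H5-C1 and H5-C5 look like at that point? 51% of the way along the stretch of the path in which the bonds change, the electronic energy at B3LYP-D3(BJ)/def2-SVP in the gas phase lies 22.9 kcal/mol above the minimum at the reactant end of the path; H5-C1 measures 1.37 Å (bond order 0.44), H5-C5 measures 1.36 Å (0.48).

How high is the barrier? The calculation gives a barrier of 22.9 kcal/mol at B3LYP-D3(BJ)/def2-SVP in the gas phase, in electronic energy, above the minimum at the reactant end of the path. Beside it stands a barrier of 25.1 kcal/mol at ωB97M-V/def2-TZVP//B3LYP-D3(BJ)/def2-SVP in the gas phase, in electronic energy, above the minimum at the reactant end of the path. Along the path the bonds change in one stage.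

Return to H5-C1 and H5-C5 once more: 74% of the way along the stretch of the path in which the bonds change, the electronic energy at B3LYP-D3(BJ)/def2-SVP in the gas phase lies 13.8 kcal/mol above the minimum at the reactant end of the path; H5-C1 measures 1.12 Å (bond order 0.80), H5-C5 measures 1.77 Å (0.11). The path goes on beyond the point at 74% of that stretch: the energy there is still 37.0 kcal/mol above the minimum at the product end of the path. For the whole step, the calculation finds a reaction energy of -23.2 kcal/mol at B3LYP-D3(BJ)/def2-SVP in the gas phase, in electronic energy, between the minima at the two ends of the path.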